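As drawn, the one substituent on the reacting atoms of `[CH2:5]=[CH:6][O:7][CH2:9]/[CH:8]=[CH:1]/CCC` is a propyl group, and it sits on C1. C1 also carries a hydrogen and is joined by a double bond to C8, with the propyl group and C9 trans across that double bond. C8 carries a hydrogen, C9 is a methylene group, and C9 is bonded to the ether oxygen O7. On the other side of O7 stands a plain vinyl group: C6 carries one hydrogen and is doubly bonded to C5, a methylene end with no substituent. The molecule is an open-chain ether, and the atoms C1, C8, C9, O7, C6 and C5 lie in one run of six, with C1 and C5 at its two ends.

In the step, a new bond forms between C5 and C1, and the O7-C9 bond breaks. C6-O7 rises to a double bond and C9-C8 rises to a double bond, while C5-C6 drops to a single bond and C8-C1 drops to a single bond. At the saddle point the six atoms form a ring, with a chair shape.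

The product `[CH2:9]=[CH:8][C@H:1]([CH2:5][CH:6]=[O:7])CCC` is an aldehyde: O7 is now the carbonyl oxygen on C6, which keeps its hydrogen. C5, still a methylene group, links that carbonyl carbon to C1. The propyl group stays on C1, which is now a stereocentre, drawn as one enantiomer, bearing its hydrogen, the propyl group, C5 and C8. C8 and C9 make up a vinyl group on that centre. Reactant and product are isomers.

55 reactions that we have computed ourselves make up a card of this reaction's class: each, as drawn, a Claisen-type [3,3]-sigmatropic rearrangement of an allyl vinyl or allyl aryl ether, sulfide or amine, each with a path that joins its two ends; all of them are computed here along the path that passes through a chair-shaped saddle point, start from a 6-substituted allyl vinyl ether, and vary in the (E) group on the end carbon of the allyl part. The level is ωB97M-V/def2-TZVP//B3LYP-D3(BJ)/def2-SVP in the gas phase, the energies are electronic, and a barrier counts from the minimum at the reactant end of the path. Eight of ten barriers of the card lie between 31.0 kcal/mol and 32.4 kcal/mol; the median is 31.7 kcal/mol. As an estimate for a member left out, the median of the others has a mean absolute error of 0.4 kcal/mol; for 100% of the members it lies within two kcal/mol. Made without this reaction, the estimate is 31.7 kcal/mol. Calculated, the barrier is 31.5 kcal/mol. Against the card's middle eight tenths this barrier lies inside the span. The estimate came out 0.2 kcal/mol too high, a miss about as large as the card's mean error of 0.4 kcal/mol. At the saddle point, for C5-C1 eight of ten of the card's reactions have 2.33 Å to 2.39 Å, the card estimates 2.37 Å, and the calculation gives 2.35 Å; for O7-C9 eight of ten of the card's reactions have 1.92 Å to 2.02 Å, the card estimates 1.97 Å, and the calculation gives 1.94 Å. The saddle point is central, judged by how far the bond changes have come.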